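The dimethoxymethyl member: `COC(OC)[N+:2](=[CH2:3])[B-:5](F)(F)[CH2:6]/[CH:4]=[CH:8]/C>>COC(OC)[N:2]([CH2:3][C@@H:8](C)[CH:4]=[CH2:6])[B:5](F)F`

The cyclopropyl member: `C/[CH:8]=[CH:4]/[CH2:6][B-:5](F)(F)[N+:2](C1CC1)=[CH2:3]>>C[C@H:8]([CH2:3][N:2](C1CC1)[B:5](F)F)[CH:4]=[CH2:6]`

Read from left to right, both reactions drawn here are of one class: each is a transfer of the allyl group from boron to the imine carbon within the adduct of an allylborane with an imine, over a ring of six, giving an aminoborane.

Same in both members: the whole reacting frame. N2 carries a formal plus charge and a double bond to the methylene carbon C3. B5, bonded to N2, carries a formal minus charge and two fluorines. Also on B5 is a four-carbon chain: methylene C6, then C4, joined by a trans double bond to C8, which bears a methyl group.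

Bond changes, same for both: C8-C3 forms and C6-B5 breaks. As drawn, N2-C3 drops to a single bond, C8-C4 drops to a single bond, and C4-C6 rises to a double bond.

The one group that changes sits on N2. In the dimethoxymethyl member it is a carbon with one hydrogen and two methoxy groups; in the cyclopropyl member it is a ring of three carbons, attached through one ring carbon. So the group stands directly on a reacting atom, next to C3 and B5, and its own bond to N2 stays intact.

Both products are neutral aminoboranes: N2 holds the changed group, C3 and a difluoroboryl group at B5. C3 is now attached to C8, a stereocentre bearing the methyl group and a terminal vinyl group made of C4 and C6.

The numbers compared are barriers at B3LYP-D3(BJ)/def2-SVP in the gas phase; a barrier means, for both members, the height above the reactant at its lowest located minimum; each structure is optimised at B3LYP-D3(BJ)/def2-SVP, and the harmonic frequencies are computed on it at the same level; which barrier is the lower is said only for gaps over 1.0 kcal/mol; a free energy here means 298.15 K and an ideal gas at 1 atm for every molecule.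

The barriers in electronic energy are 2.2 kcal/mol for the dimethoxymethyl member and 6.6 kcal/mol for the cyclopropyl member: the dimethoxymethyl member has the lower barrier, by 4.4 kcal/mol.

In free energy, the dimethoxymethyl member has a barrier of 4.0 kcal/mol and the cyclopropyl member one of 8.8 kcal/mol, a gap of 4.8 kcal/mol with the dimethoxymethyl member as the lower.

With the change of the kind of energy the dimethoxymethyl member's barrier moves by +1.8 kcal/mol and the cyclopropyl member's by +2.2 kcal/mol; with its sign, as the cyclopropyl member's barrier less the dimethoxymethyl member's, the gap reads +4.4 kcal/mol and then +4.8 kcal/mol: a move of 0.4 kcal/mol.

Taking the counted pairs of the class together, 182 pairs of 134 reactions, the median size of a barrier's move is 1.6 kcal/mol, that of a gap's move 0.3 kcal/mol; 0.6 kcal/mol or less is the move of eight gaps in ten; 117 of the pairs have a gap that is called in electronic energy: in free energy the order is kept in 106 of these, turned round in none and too close to call in 11; this pair is one of those counted.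

As for a further pair of this class, the gap in free energy is usually found within 0.6 kcal/mol of the gap in electronic energy; a single barrier is another matter: its median move, 1.6 kcal/mol, is at least twice the gap's, 0.3 kcal/mol; what is counted is what the change of the kind of energy does to a pair's gap, not the error of the harmonic treatment.

With 0.4 kcal/mol, the move of this pair's gap lies within the allowance of 0.6 kcal/mol; the order of the two holds, with the dimethoxymethyl member the lower in electronic energy as in free energy.

How often such an estimate holds was counted on some computed cases of the class; for further cases it may hold less often.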